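Let us begin with what the forecaster could see, and what stayed hidden. It had the two drawn structures, `[H]/[N:2]=[CH:7]/C(C)[CH:8](N)[NH2:3]` going to `[H]/[N:3]=[C:8](\N)C(C)[CH2:7][NH2:2]`, the list of bonds that change, the method and the medium. It had no energy, no length and no bond order from the calculation.

We can read the drawing ourselves. C8 carries H8 and two nitrogens, one of them N3 with H3 on it. C7 is the imine carbon, doubly bonded to N2, and one methyl-bearing carbon separates C7 from C8. H8 moves from carbon to carbon: C8-H8 breaks and C7-H8 forms. H3 moves from nitrogen to nitrogen: N3-H3 breaks and N2-H3 forms.

Now the forecast. The forecaster pictured H8 travelling like a hydride, and it thought the two amino groups on C8 should loosen the bond to H8. It reasoned that this shift between two carbons one atom apart would need a tight four-centre arrangement. The forecaster expected that arrangement to set the barrier, and it expected the amino groups to take something off again. The forecaster judged the step to be exothermic but geometrically demanding, so it guessed a central transition state. For the proton, the forecaster thought N3 would keep H3 somewhat longer than N2 demands. It therefore expected the breaking bond to be stretched only slightly, and it expected the forming bond to remain rather long.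

We turn to the optimised saddle point, where the reacting atoms form a ring of six atoms. We take the proton side of that ring. The donor bond starts with N3-H3 measuring 1.02 Å at the reactant end of the path, and the saddle point shows N3-H3 measuring 1.07 Å at the transition state. On this distance, the forecast of 1.20 Å for N3-H3 was 0.13 Å too long, which counts as a hit. Across the gap, the new contact comes out as N2-H3 measuring 1.74 Å, against N2-H3 measuring 1.02 Å at the product end of the path. The blind forecast of 1.35 Å for N2-H3 at the transition state was 0.39 Å too short.

The hydride side is next, and the geometry there has C8-H8 measuring 1.73 Å and C7-H8 measuring 1.49 Å.

How far has each bond come? A word on definitions: by bond order is meant the Wiberg bond order in the IAO basis, by charge the IAO charge, at B3LYP-D3(BJ)/def2-SVP. On the carbon side, C8-H8 stands at 68% of its change in bond order at the transition state, and C7-H8 stands at 50% of its change in bond order. On the nitrogen side, N3-H3 stands at 18% of its change in bond order, and N2-H3 stands at 15% of its change in bond order. Over the whole set, the four forming and breaking bonds have made 38% of their change in bond order on average. As to where the saddle point lies on the path, the blind forecast that the transition state would be central does not hold: the transition state is early.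

That leaves the height of the climb, and we need a convention: unless something else is named, an energy here is an electronic energy at M06-2X/def2-TZVP on geometries from B3LYP-D3(BJ)/def2-SVP in the gas phase, and a barrier is counted from the minimum at the reactant end of the path. For this double transfer of hydrogen the calculation finds a barrier of 59.0 kcal/mol in electronic energy above the minimum at the reactant end of the path at M06-2X/def2-TZVP//B3LYP-D3(BJ)/def2-SVP in the gas phase. Set beside that number, the blind forecast of 40.0 kcal/mol for the barrier in electronic energy above the minimum at the reactant end of the path at M06-2X/def2-TZVP//B3LYP-D3(BJ)/def2-SVP in the gas phase was 19.0 kcal/mol too low.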